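Let us begin with what the forecaster could see, and what it could not. It could see the structures, the bonds that change, the level and the medium, and it saw not one number of the calculation. You get the same view, so here is the step: `CO[C:6](=[CH2:4])[O:9][CH2:8][C:5]#[C:2]C1CCCC1>>CO[C:6]([CH2:4][C:2](C1CCCC1)=[C:5]=[CH2:8])=[O:9]`. The step drawn here, read from left to right, is a propargyl Claisen-type [3,3]-sigmatropic rearrangement to an allene.

Now read the left-hand side with me. C6 carries a methoxy group, has a double bond to C4 and is joined to O9. O9 is joined to C8, C8 is joined to C5, and C5 has a triple bond to C2, which bears the cyclopentyl ring. What has to change? C4-C2 forms and O9-C8 breaks. C6-O9 rises to a double bond, and C4-C6 drops to a single bond. C8-C5 gains double-bond character, and the triple bond C5-C2 ends as a double bond of the allene.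

So what would you guess from these drawings alone? The forecaster reasoned that the methoxy group should stabilise positive character at C6 as O9-C8 stretched. That would push the transition state toward the dissociative side, with the breaking bond advanced and the forming bond still long. The forecaster argued that turning an alkyne into an allene would raise the barrier above a simple allyl case. It reasoned that the alkoxy substitution at C6 would lower the barrier again. The forecaster judged that the strong driving force of forming a carbonyl would keep the transition state roughly midway. The forecaster concluded that the transition state would be central. It guessed a figure for the barrier and a length for each of the two bonds.

Now for the calculation, and you take it one question at a time. What kind of path is it? The path runs in one stage. The transition state has a single imaginary frequency of 493i cm-1. Watch the motion in that mode: C4-C2 makes up 41% of the stretching of the two forming and breaking bonds in the imaginary mode, and O9-C8 makes up 59% of the stretching of the two forming and breaking bonds in the imaginary mode.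

How high is the climb? Energies are given in electronic energy at ωB97M-V/def2-TZVP//B3LYP-D3(BJ)/def2-SVP in the gas phase and a barrier is counted from the minimum at the reactant end of the path, unless something else is named. The calculation arrives at a barrier that comes to 21.9 kcal/mol in electronic energy above the minimum at the reactant end of the path at ωB97M-V/def2-TZVP//B3LYP-D3(BJ)/def2-SVP in the gas phase. The blind forecast of 27.0 kcal/mol for the barrier in electronic energy above the minimum at the reactant end of the path at ωB97M-V/def2-TZVP//B3LYP-D3(BJ)/def2-SVP in the gas phase came out 5.1 kcal/mol too high. The whole step comes with a -39.4 kcal/mol reaction energy in electronic energy between the minima at the two ends of the path at ωB97M-V/def2-TZVP//B3LYP-D3(BJ)/def2-SVP in the gas phase.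

What about the geometry? Take the forming bond, where the optimised structures have a C4-C2 distance of 1.53 Å at the product end of the path and a C4-C2 distance of 2.29 Å at the transition state. The forecast of 2.22 Å for C4-C2 came out 0.07 Å too short, which counts as a hit. Now turn to the breaking bond. Here the path gives an O9-C8 distance of 1.44 Å at the reactant end of the path and an O9-C8 distance of 1.74 Å at the transition state. The forecast of 1.95 Å for O9-C8 came out 0.21 Å too long.

For the look of the transition state you need one more convention: the bond orders are of Wiberg's kind, in the IAO basis and the charges are IAO charges, at B3LYP-D3(BJ)/def2-SVP. The bonds that form and break stand at C4-C2 with a bond order of 0.28 at the transition state and O9-C8 with a bond order of 0.56. The neighbouring bonds show C6-O9 with a bond order of 1.28, C8-C5 with a bond order of 1.32 and C4-C6 with a bond order of 1.48. The old triple bond appears as C5-C2 with a bond order of 2.41. And the charges at the ends of the breaking bond? The oxygen carries -0.37 e on O9 at the reactant end of the path and -0.42 e on O9 at the transition state, and its carbon partner carries -0.05 e on C8 at the reactant end of the path and -0.10 e on C8 at the transition state.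

How far along is all this? C4-C2 has covered 29% of the way to its product bond order, and O9-C8 has covered 39% of the way to its product bond order. The two forming and breaking bonds have made 34% of their change in bond order on average, with a synchronicity of 0.86 at the transition state. The blind forecast that the transition state would be central does not hold: the transition state is early.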